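Which bonds have to be made and broken in `C/[N+:8]([CH2-:6])=[CH:9]\C#N.[CH2:3]=[CH2:5]>>C[N:8]1[CH2:6][CH2:5][CH2:3][C@@H:9]1C#N`?

As drawn, from left to right, this step is a 1,3-dipolar cycloaddition of an azomethine ylide to an alkene.

C9-C3 and C6-C5 have to be made. None has to be broken: atoms bonded on the left stay bonded on the right. C3-C5 drops to a single bond. The double bond between the nitrogen and the carbon with the cyano group is single in the product.

What are the two molecules on the left? `[CH2-:6]/[N+:8](C)=[CH:9]/C#N` is the azomethine ylide. N8 has a formal positive charge, a methyl group and a double bond to C9. Its remaining neighbour, C6, is a methylene end with a formal negative charge. C9 carries one hydrogen and the cyano group. `[CH2:3]=[CH2:5]` is ethene, with two hydrogens on each of C3 and C5.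

What stands on the right? `C[N:8]1[CH2:6][CH2:5][CH2:3][C@@H:9]1C#N` is a saturated five-membered ring of N8, C6, C5, C3 and C9, with no formal charges. C9, bearing hydrogen, the cyano group, N8 and C3, is a stereocentre as drawn.

The energies are electronic, in the gas phase; by reaction energy is meant the difference between the separate, relaxed molecules of the two sides; one set of geometries, optimised at B3LYP-D3(BJ)/def2-SVP, serves both levels. For this step the calculation gives a reaction energy of -59.4 kcal/mol at B3LYP-D3(BJ)/def2-SVP and of -53.5 kcal/mol at B3LYP-D3(BJ)/def2-TZVP; the shift is +5.9 kcal/mol. Among the 449 steps counted for this class, the shift has a median of +6.7 kcal/mol, eight of ten from +5.9 kcal/mol to +8.0 kcal/mol; this step, one of those counted, lies at the lower end of that span. On a further step of the class, add 6.7 kcal/mol to its reaction energy at B3LYP-D3(BJ)/def2-SVP to estimate the one at B3LYP-D3(BJ)/def2-TZVP, allowing 1.3 kcal/mol, as far as that span reaches from the median; such a margin covers the move from one level to the other and says nothing of the error left at the second. Applied to this step, the rule turns -59.4 kcal/mol into -52.7 kcal/mol (plus 6.7 kcal/mol); the calculation at B3LYP-D3(BJ)/def2-TZVP has -53.5 kcal/mol; the two values lie 0.8 kcal/mol apart, inside the margin. B3LYP-D3(BJ)/def2-TZVP puts this step's reaction energy too high: on the same geometries ωB97M-V/def2-TZVP gives -66.5 kcal/mol.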